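Start with the groups that sit on the reacting atoms, as drawn in `CC(=O)O/[CH:3]=[CH:6]/[CH:5]=[CH2:8].C[C:4](c1ccco1)=[S:2]>>CC(=O)O[C@H:3]1[CH:6]=[CH:5][CH2:8][C@:4](C)(c2ccco2)[S:2]1`. The step drawn here, read from left to right, is a hetero-Diels-Alder reaction of a diene with a thiocarbonyl compound.

What do you have on the left? One molecule is a chain of four carbons, C3, C6, C5 and C8, with double bonds at C6-C3 and C8-C5, and a single bond C5-C6 between them. C8 is a methylene end and bears no substituent. C3, at the opposite end, bears one hydrogen and the acetoxy group, bonded through its ester oxygen, and the double bond C6-C3 is drawn trans. The second molecule is the thiocarbonyl partner. Its C4 is double-bonded to S2 and bears a methyl group and a furan ring, attached through the ring carbon next to the furan oxygen.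

And on the right? You find one molecule, with a ring of six atoms: S2, C3, C6, C5, C8 and C4. Which bonds are new? Two bonds form, C8-C4 and C3-S2. Which bonds are gone? No atom pair comes apart, but three double bonds are lost as such: C4-S2 drops to a single bond, C6-C3 drops to a single bond and C8-C5 drops to a single bond. C5-C6 rises to a double bond, the one double bond in the new ring. What now sits at the reacting atoms? C3 holds S2, C6, the acetoxy group and one hydrogen. C4 holds S2, C8, the methyl group and the furan ring. Both are drawn as stereocentres.

By reaction energy is meant the difference between the separate, relaxed molecules of the two sides; the comparison is of electronic energies in the gas phase; both levels are run on one set of geometries, from B3LYP-D3(BJ)/def2-SVP. At M06-2X/def2-TZVP this step's reaction energy is -31.0 kcal/mol; at ωB97M-V/def2-TZVP it is -34.6 kcal/mol, a shift of -3.6 kcal/mol. Over 160 counted steps of this class, the shift has a median of -2.8 kcal/mol, eight of ten from -4.3 kcal/mol to -1.4 kcal/mol; among those counted, this step lies inside that span. For a further step of this class, take 2.8 kcal/mol off the value at M06-2X/def2-TZVP, and the result estimates that step's reaction energy at ωB97M-V/def2-TZVP, allowing 1.5 kcal/mol (how far that span reaches from its median); it is the shift's spread that the margin measures: how near either level comes to the true value is another matter; the margin, 1.5 kcal/mol, is more than half of the median's 2.8 kcal/mol: the rule tells which way the reaction energy shifts rather than by how much. On this step: -31.0 kcal/mol less 2.8 kcal/mol gives -33.8 kcal/mol; the calculation at ωB97M-V/def2-TZVP has -34.6 kcal/mol, a gap of 0.8 kcal/mol, inside the margin; taken over unchanged, the value at M06-2X/def2-TZVP would lie 3.6 kcal/mol from the one at ωB97M-V/def2-TZVP.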